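Let us put both reactants on the board and read them as drawn. The amino member is `N[NH:6][C:3](=O)[N:2]=[CH2:7]`, the methyl member is `C[NH:6][C:3](=O)[N:2]=[CH2:7]`. In each, N6 is bonded to the carbonyl carbon C3, C3 is bonded to N2, and N2 carries the methylene carbon C7 by a double bond. In the products, `N[NH:6][CH2:7][N:2]=[C:3]=O` and `C[NH:6][CH2:7][N:2]=[C:3]=O`, N6 sits on C7. Between the two pictures N6-C7 forms and N6-C3 breaks. At the saddle point the reacting atoms N6, C3, N2 and C7 make a ring of four atoms. The one thing we change is the group on N6, an amino group or a methyl group. It sits directly on the atom that takes part in both the forming and the breaking bond.

What would one say from the structures alone? A forecaster who saw no number reasoned that the barrier should depend on how N6 tolerates bridging two carbons at once. It reasoned that a neighbouring nitrogen with a lone pair would make N6 the stronger nucleophile, and that it could feed electron density to N6 at the saddle point. The forecaster thought that a methyl group would support the bridging nitrogen only weakly. It argued that the two adjacent lone pairs would weaken the conjugation of N6 with the carbonyl group, so that its bond to the carbonyl carbon should stretch more readily. The forecaster expected the amino member to have the lower barrier, by a clear margin.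

A word on conventions: barriers are counted from the reactant as the data set optimised it on its own; unless something else is named they are given in electronic energy, in the gas phase, at B3LYP-D3/TZVP. The energies are the RGD1 data set's own, at B3LYP-D3/TZVP; the set assigned each saddle point to its reaction with a trained classifier and reports no path followed from any of them at a DFT level; bond orders and charges are ours, at B3LYP-D3(BJ)/def2-SVP on the data set's geometries. On which member comes out where: the blind forecast that the amino member would have the lower barrier holds: the barrier in electronic energy at B3LYP-D3/TZVP in the gas phase (above the reactant as the data set optimised it on its own) for the amino member, 46.9 kcal/mol, is lower than that for the methyl member, 48.6 kcal/mol. For the difference itself we have that the barrier in electronic energy at B3LYP-D3/TZVP in the gas phase (above the reactant as the data set optimised it on its own) of the amino member lies 1.7 kcal/mol below that of the methyl member. The blind forecast of 3.0 kcal/mol for the gap by which the amino member would lie below the other, both barriers taken in electronic energy at B3LYP-D3/TZVP in the gas phase (above the reactant as the data set optimised it on its own), came out 1.3 kcal/mol too large, which counts as a hit.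

Now we look at each saddle point. The group stands on N6. We begin with the bond that N6 gives up, and for reading it, the bond orders are of Wiberg's kind, in the IAO basis, at B3LYP-D3(BJ)/def2-SVP on the data set's geometries. For the breaking bond, the share of its change in bond order that N6-C3 has made at the transition state of the methyl member, 31%, and that at the transition state of the amino member, 35%, are about the same. In length, N6-C3 at the transition state of the methyl member, 1.56 Å, and that bond at the transition state of the amino member, 1.57 Å, are about the same. Then the new bond, where the share of its change in bond order that C7-N6 has made at the transition state of the methyl member, 50%, and the share of its change in bond order that N6-C7 has made at the transition state of the amino member, 51%, are about the same. The amino member's ring shows N6-C7 at 1.93 Å at the transition state of the amino member, and the methyl member's ring shows C7-N6 at 1.96 Å at the transition state of the methyl member. On position, the transition state is central in both members. What remains is the product side of the step: the reaction energy in electronic energy at B3LYP-D3/TZVP in the gas phase (between the molecules of the two sides, each as the data set optimised it on its own) for the methyl member, 1.0 kcal/mol, and that for the amino member, 0.3 kcal/mol, are about the same.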